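This case starts from a single anion, `O=C(CC1CCCC1)[N-]Cl`, and the discussion stays with that one species and its one step. In the labelled reaction, `O=[C:4]([CH2:7]C1CCCC1)[N-:5][Cl:1]>>O=[C:4]=[N:5][CH2:7]C1CCCC1.[Cl-:1]`, C4 is the carbonyl carbon: it carries the oxygen, the methylene carbon C7 and the nitrogen N5. N5 bears the formal negative charge and also Cl1. The five-membered carbon ring is drawn alike on both sides of the arrow.

The step drawn here, read from left to right, is a Hofmann rearrangement of an N-haloamide anion to an isocyanate and a halide ion.

The two sides of the arrow can be compared atom by atom. On the right, C7 is bonded to N5, C4 holds only its oxygen and N5, and the chlorine stands apart as a free anion. So C7-N5 forms, C7-C4 breaks and N5-Cl1 breaks. C4-N5 rises to a double bond. The formal negative charge of N5 on the left stands on the chlorine on the right, and the organic product is neutral. The drawing names the bonds involved; it leaves open how their changes are timed and what the step costs.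

Throughout, the level is B3LYP-D3(BJ)/ma-def2-SVP (with p functions on hydrogen) in a conductor-like polarizable continuum model of water and the energies are given in electronic energy, unless something else is named; a barrier is counted from the minimum at the reactant end of the path; the geometries were optimised in that medium too. Likewise, charges are IAO charges and bond orders are Wiberg bond orders in the IAO basis.

The atoms to look at on the way up are C7, N5 and Cl1. 23% into the stretch of the path in which the bonds change, the electronic energy at B3LYP-D3(BJ)/ma-def2-SVP (with p functions on hydrogen) in a conductor-like polarizable continuum model of water stands at 11.6 kcal/mol above the minimum at the reactant end of the path; C7-N5 is 2.21 Å long (bond order 0.12), C7-C4 is 1.60 Å long (0.80), N5-Cl1 is 2.28 Å long (0.58).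

Where does the transition state lie? The transition state comes at 38% of the stretch of the path in which the bonds change. How high does it stand? The calculation finds a 14.5 kcal/mol barrier in electronic energy above the minimum at the reactant end of the path at B3LYP-D3(BJ)/ma-def2-SVP (with p functions on hydrogen) in a conductor-like polarizable continuum model of water. Beside it stands a 21.0 kcal/mol barrier in electronic energy above the minimum at the reactant end of the path at ωB97M-V/def2-TZVP//B3LYP-D3(BJ)/ma-def2-SVP (with p functions on hydrogen) in a conductor-like polarizable continuum model of water. How far have the bond changes come at that point? Judged by how far the bond changes have come at the transition state, 44% on average (under 40% early, over 60% late), the transition state is central; the per cent of the stretch says where it lies on the way, which is another measure.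

Do the drawn bonds change together or one after the other? Along the path N5-Cl1 changes before C7-N5, and along the path N5-Cl1 changes before C7-C4. Across these changes, the path runs in one stage.

The remaining account concerns C7, which passes from C4 to N5 in the same step. How do C7-N5 and C7-C4 stand further along the path? 75% into the stretch of the path in which the bonds change, the electronic energy at B3LYP-D3(BJ)/ma-def2-SVP (with p functions on hydrogen) in a conductor-like polarizable continuum model of water stands at 10.0 kcal/mol below the minimum at the reactant end of the path; C7-N5 is 1.72 Å long (bond order 0.71), C7-C4 is 2.03 Å long (0.14), N5-Cl1 is 2.88 Å long (0.01).

The point at 75% of that stretch is not the path's end: its energy stands 35.7 kcal/mol above the minimum at the product end of the path. The step has a reaction energy of -45.7 kcal/mol in electronic energy between the minima at the two ends of the path at B3LYP-D3(BJ)/ma-def2-SVP (with p functions on hydrogen) in a conductor-like polarizable continuum model of water. B3LYP-D3(BJ)/ma-def2-SVP puts this step's reaction energy too low: on the same geometries ωB97M-V/def2-TZVP gives -38.3 kcal/mol.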